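`C[C:7](C)=[CH:8][CH2:4][O:2][S@@:5](=O)c1ccc(C#N)cc1`

Two methyl groups sit on C7 of the reactant, and a double bond joins C7 to C8, which bears one hydrogen. Next along the chain, C4 is a methylene group bound to O2, and O2 links the chain to S5. That sulfur bears another oxygen, doubly bonded, and an aryl group with a cyano group para to the sulfur; the drawing marks S5 as a stereocentre. The step as drawn is `C[C:7](C)=[CH:8][CH2:4][O:2][S@@:5](=O)c1ccc(C#N)cc1>>C[C:7](C)([CH:8]=[CH2:4])[S:5](=O)(c1ccc(C#N)cc1)=[O:2]`.

The step drawn here, read from left to right, is a [2,3] rearrangement of an allyl sulfinate to an allyl sulfone.

Which single bonds are made and broken? The C4-O2 bond breaks and the C7-S5 bond forms, in the same step. S5 ends on the carbon with the two methyl groups, whereas O2 starts on the methylene carbon C4.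

What becomes of the carbon chain? C7-C8 drops to a single bond and C8-C4 rises to a double bond. The product has a vinyl group on C7, with C4 as its methylene end.

What becomes of the sulfur? O2-S5 rises to a double bond. In the product S5 bears two doubly bonded oxygens, the aryl group and C7, and the drawing gives it no stereo mark.

What do the reacting atoms form on the path between the two structures? At the saddle point they form a ring of five atoms.

Every barrier is taken from the reactant at its lowest located minimum; the level is B3LYP-D3(BJ)/def2-SVP throughout, and the kind of energy is electronic; the geometries are those optimised in the gas phase, and a solvent model enters by single-point energies on them. This step's barrier is 30.4 kcal/mol in the gas phase and 28.6 kcal/mol in a conductor-like polarizable continuum model of toluene, a shift of -1.8 kcal/mol with the change of medium. Taking the 98 counted steps of the class together, the median shift of the barrier is -1.7 kcal/mol; eight of ten lie between -2.4 kcal/mol and -1.4 kcal/mol; this step belongs to those counted and lies within that span. For a further step that belongs to this class, the barrier in the conductor-like model of toluene is estimated as the one in the gas phase less 1.7 kcal/mol; the margin on that is 0.7 kcal/mol (so far does the span reach from its median); that margin is on the change of medium alone. With this step's own numbers the rule reads 30.4 kcal/mol less 1.7 kcal/mol, or 28.7 kcal/mol, and the calculation in the conductor-like model of toluene has 28.6 kcal/mol, so that 0.1 kcal/mol lies between the two, inside the margin; with nothing taken off the gap would be 1.8 kcal/mol.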